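Let us start with the step as drawn on the board: `CC(=O)O[c:1]1nc[cH:9][n:5][n:6]1.CS[C:8]#[CH:4]>>CS[c:8]1[c:1](OC(C)=O)nc[cH:9][cH:4]1.[N:5]#[N:6]`. The left-hand molecule is a six-membered ring with three nitrogens. In it, C1 carries the acetoxy group and is bonded to N6, while C9 carries a hydrogen and is bonded to N5. In the alkyne, C8 carries the methylthio group and C4 carries a hydrogen. As drawn, C1-C8 and C9-C4 form, C1-N6 and N5-C9 break, and N5 and N6 leave as dinitrogen. The product on the right is again a six-membered ring, now with one nitrogen.

The step drawn here, read from left to right, is a Diels-Alder reaction of a triazine or pyridazine with an alkyne in which dinitrogen leaves in the same kinetic step. From the saddle point the path followed at this level leads down to the aromatic ring and dinitrogen and passes the bicyclic adduct's geometry without stopping at a minimum.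

How high is the saddle point of this step? And in which kinds of energy, and at which levels, can we quote it?

We fix our convention on the board: unless something else is named, an energy here is an electronic energy at ωB97M-V/def2-TZVP on geometries from B3LYP-D3(BJ)/def2-SVP in the gas phase and a barrier is counted from the separated molecules. The calculation finds a 24.9 kcal/mol barrier above the separated molecules, in electronic energy at ωB97M-V/def2-TZVP//B3LYP-D3(BJ)/def2-SVP in the gas phase.

Now we walk through the kinds of energy for this same saddle point. Zero-point energy comes next, with a 25.7 kcal/mol barrier above the separated molecules, in electronic energy with zero-point energy at ωB97M-V/def2-TZVP//B3LYP-D3(BJ)/def2-SVP in the gas phase. Enthalpy brings us to a 25.1 kcal/mol barrier above the separated molecules, in enthalpy at ωB97M-V/def2-TZVP//B3LYP-D3(BJ)/def2-SVP in the gas phase.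

The free energy of activation is the gap in free energy between the saddle point and the separated molecules, at a stated temperature and standard state.

The harmonic treatment yields a 39.9 kcal/mol barrier above the separated molecules, in free energy (harmonic, 1 atm) at ωB97M-V/def2-TZVP//B3LYP-D3(BJ)/def2-SVP in the gas phase. Treating the low modes after Grimme, we write down a 39.9 kcal/mol barrier above the separated molecules, in free energy (low modes after Grimme, 1 atm) at ωB97M-V/def2-TZVP//B3LYP-D3(BJ)/def2-SVP in the gas phase. We change the standard state next, and the harmonic treatment yields a 38.0 kcal/mol barrier above the separated molecules, in free energy (harmonic, 1 M) at ωB97M-V/def2-TZVP//B3LYP-D3(BJ)/def2-SVP in the gas phase. With the low modes after Grimme, the board carries a 38.0 kcal/mol barrier above the separated molecules, in free energy (low modes after Grimme, 1 M) at ωB97M-V/def2-TZVP//B3LYP-D3(BJ)/def2-SVP in the gas phase.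

Now we keep the geometries and change the level of theory. Side by side, on the geometries optimised at B3LYP-D3(BJ)/def2-SVP, the saddle point's and those of the minima on both sides, the barrier in electronic energy above the separated molecules in the gas phase comes to 17.1 kcal/mol at B3LYP-D3(BJ)/def2-SVP, 21.9 kcal/mol at M06-2X/6-311+G(d,p), 24.3 kcal/mol at M06-2X/def2-TZVP, 25.3 kcal/mol at ωB97X-D/6-311+G(d,p) and 24.9 kcal/mol at ωB97M-V/def2-TZVP.

We take the shifts one at a time. Set against B3LYP-D3(BJ)/def2-SVP, M06-2X/6-311+G(d,p)//B3LYP-D3(BJ)/def2-SVP raises the barrier, counted from the separated molecules, by 4.8 kcal/mol; both barriers are in electronic energy in the gas phase. Next, set against B3LYP-D3(BJ)/def2-SVP, M06-2X/def2-TZVP//B3LYP-D3(BJ)/def2-SVP raises the barrier, counted from the separated molecules, by 7.2 kcal/mol; both barriers are in electronic energy in the gas phase. And set against B3LYP-D3(BJ)/def2-SVP, ωB97X-D/6-311+G(d,p)//B3LYP-D3(BJ)/def2-SVP raises the barrier, counted from the separated molecules, by 8.2 kcal/mol; both barriers are in electronic energy in the gas phase.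

Where does the step lead?

The path ends with a -95.3 kcal/mol reaction energy between the minima at the two ends of the path, in electronic energy at B3LYP-D3(BJ)/def2-SVP in the gas phase.

We close on a -98.7 kcal/mol reaction energy between the minima at the two ends of the path, in electronic energy at ωB97M-V/def2-TZVP//B3LYP-D3(BJ)/def2-SVP in the gas phase.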